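Start at the reactant end of the path, with nothing taken on trust and only the drawing to go on: `N#CC[C:4]#[N+:3][S-:2].C[N:7]=[CH2:5]>>C[N:7]1[S:2][N:3]=[C:4](CC#N)[CH2:5]1`. The step drawn here, read from left to right, is a 1,3-dipolar cycloaddition of a nitrile sulfide to an imine. This way round is one of two ways in which these two partners could add; calculation alone does not settle which way such partners take in an experiment.

Now the atoms, one partner at a time. In `N#CC[C:4]#[N+:3][S-:2]`, S2 carries the formal negative charge and is bonded to N3, which carries the formal positive charge; N3 is joined to C4 by a triple bond, and C4 bears a methylene group with a cyano group on it. In `C[N:7]=[CH2:5]`, C5 is a methylene end, double-bonded to N7, and N7 bears a methyl group. On the left, S2 and N7 share no bond, and C4 and C5 share none either.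

Two bonds form: C4-C5 and S2-N7. C5-N7 drops to a single bond, and C4-N3 is drawn triple on the left and double on the right. The product `C[N:7]1[CH2:5][C:4](CC#N)=[N:3][S:2]1` holds a five-membered ring. Its ring atoms are N7, S2, N3, C4 and C5. Distances, energies and the place of the transition state are absent from the drawing, and each needs asking for.

Terms come first. Unless something else is named, an energy here is an electronic energy at B3LYP-D3(BJ)/def2-SVP in the gas phase and a barrier is counted from the complex of the two partners. Charges are IAO charges and bond orders are Wiberg bond orders in the IAO basis.

How far apart are C4 and C5, and S2 and N7, at the opening of the stretch in which the bonds change? In the calculation, 2% into the stretch of the path in which the bonds change, the electronic energy at B3LYP-D3(BJ)/def2-SVP in the gas phase stands at 12.3 kcal/mol above the complex of the two partners; C4-C5 is 2.62 Å long (bond order 0.05), S2-N7 is 2.94 Å long (0.05).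

Where does the transition state lie along that stretch? 35% of the stretch of the path in which the bonds change lies before the transition state. How far have the two forming bonds come there? Early or late is judged here by the bond orders: on average the two forming bonds have come 31% of their way at the transition state (early under 40%, late over 60%), which makes it early; the place on the way, in per cent of the stretch, is a second measure. Along the path the bonds change in one stage.

And how high must the two partners climb to reach it? The climb comes out as an 18.5 kcal/mol barrier at B3LYP-D3(BJ)/def2-SVP in the gas phase, in electronic energy, above the complex of the two partners. Beside it stands a 21.6 kcal/mol barrier at ωB97M-V/def2-TZVP//B3LYP-D3(BJ)/def2-SVP in the gas phase, in electronic energy, above the complex of the two partners.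

Now C4-C5 and S2-N7 again: how long are they at the opposite extreme of the stretch? Along the computed path, 98% into the stretch of the path in which the bonds change, the electronic energy at B3LYP-D3(BJ)/def2-SVP in the gas phase stands at 17.4 kcal/mol below the complex of the two partners; C4-C5 is 1.53 Å long (bond order 0.97), S2-N7 is 2.01 Å long (0.84). The point at 98% of that stretch is not the path's end: its energy stands 8.4 kcal/mol above the minimum at the product end of the path. The whole step carries a -25.8 kcal/mol reaction energy at B3LYP-D3(BJ)/def2-SVP in the gas phase, in electronic energy, between the minima at the two ends of the path. B3LYP-D3(BJ)/def2-SVP puts this step's reaction energy too high: on the same geometries ωB97M-V/def2-TZVP gives -38.0 kcal/mol.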